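Notes to self. Start at the reactant end of the path, before any bond has started to change, with the step as drawn: `C=CC[N+:9](=[CH2:4])[O-:1].C/[CH:7]=[CH:3]/C=O>>C=CC[N:9]1[CH2:4][C@@H:7](C)[C@H:3](C=O)[O:1]1`. As drawn, from left to right, this step is a 1,3-dipolar cycloaddition of a nitrone to an alkene.

The nitrone is the molecule with the formal charges. Its three reacting atoms run C4, N9, O1. C4 is a methylene end, carrying two hydrogens and double-bonded to N9. N9 is formally positive. O1 is formally negative and bonded to N9 alone. N9 also carries an allyl group, and the terminal double bond of that group stands unchanged in the product.

The alkene partner is a four-carbon chain with an aldehyde end. C7 and C3 are its two alkene carbons, drawn trans. C7 carries a methyl group and one hydrogen. C3 carries the aldehyde group and one hydrogen, so the carbon-oxygen double bond of that group stands right next to the reacting double bond. The methyl group and the aldehyde group both come through intact as drawn.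

Now what has to change. Two bonds form: C4-C7 joins the methylene end to the methyl-bearing carbon, and O1-C3 joins the oxygen to the aldehyde-bearing carbon. C4-N9 drops to a single bond. C7-C3 drops to a single bond. N9-O1 is drawn as a single bond at both ends of the step. The formal charges on N9 and O1 are gone in the product.

Reading round the product: N9, C4, C7, C3, O1 and back to N9 make a five-membered ring, with the allyl group on N9, the methyl group on C7 and the aldehyde group on C3. C7 and C3 are stereocentres there, each drawn with a defined configuration.

Between the two ends lies the saddle point. There the reacting atoms form a ring of five atoms, and the shape is endo, with the aldehyde's carbonyl group s-cis to the reacting C7-C3 double bond.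

A bond's progress is the share made of its change in Wiberg bond order from end to end of the path; the energies, electronic, in the gas phase, at B3LYP-D3(BJ)/def2-SVP, count from the complex of the two partners. 11.5 kcal/mol is the barrier, -16.9 kcal/mol the reaction energy. The saddle point in numbers: C4-C7 2.00 Å (bond order 0.49) and O1-C3 2.32 Å (bond order 0.24). 37%: so far, on the mean, the two forming bonds have come at the saddle point; over 415 steps of the class, computed alike, the median is 39%, and the middle eight tenths run from 30% to 42%: this step lies inside that span. Up to a reaction energy of -20.9 kcal/mol, their median, these steps make up the more downhill half, with saddle points at a median of 37%; the other half at 41%: in this class the bonds have come less far at the saddle points of the more downhill steps; this step is of the less downhill half. Three classes computed alike, in the order of their median reaction energies, each with that median and with the median of how far the bonds have come at its saddle points: 3,848 steps of the kind a Diels-Alder reaction: -34.9 kcal/mol, 35%; this step's own class, 415 steps: -20.9 kcal/mol, 39%; 67 steps of the kind a [1,7]-sigmatropic hydrogen shift: -3.7 kcal/mol, 49%. On a next step of this step's class allow for 9 points to either side of the class's median: eight of ten or more of its steps lie within that; less far the more downhill that next step is.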